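In `[O:1]=[N+:6]([O-:2])[CH3:5]>>[O:1]=[N:6][O:2][CH3:5]`, which bonds have to change, and how high is the barrier of this step?

C5-O2 forms and C5-N6 breaks: those are the two bonds that have to be made and broken. Sorted by what happens to the bonds, this step stands with steps that start from one molecule, from a public data set, recomputed at one level, in which likewise a carbon-oxygen bond forms and a carbon-nitrogen bond breaks. Membership goes by the changing bonds and by which of them share an atom, not by what else the molecule bears; the largest member has 10 non-hydrogen atoms.

The reactant, `[CH3:5][N+:6](=[O:1])[O-:2]`, is nitromethane. C5 is a methyl carbon: it bears three hydrogens, and its one bond to a non-hydrogen atom goes to N6. N6 bears a formal positive charge and is bonded to three atoms: C5, O1 through a double bond, and O2 through a single bond. O2 bears a formal negative charge and is bonded to N6 alone. The two formal charges stand on neighbouring atoms and cancel, and the molecule as a whole is neutral. The labels tell the two oxygens apart: O2 is the oxygen that receives the methyl group, and O1 is the other one. The methyl group changes its point of attachment from N6 to O2 within one molecule. At the saddle point, three of the four labelled atoms form a ring, and the other labelled atom lies outside it. The product, `[CH3:5][O:2][N:6]=[O:1]`, is methyl nitrite, and C5-O2 is its new bond. O2, now neutral, bears C5 and N6; N6, also neutral, bears the two oxygens.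

Both barriers count from the minimum at the reactant end of the path, at B3LYP-D3(BJ)/def2-SVP, with geometries and harmonic frequencies of that level, as an ideal gas at 298.15 K and 1 atm; in this class one molecule passes through the saddle point. Three terms lead from the electronic barrier to the free energy of activation: zero-point energy, thermal enthalpy, and minus the temperature times the entropy, each as a change. This step has an electronic barrier of 71.4 kcal/mol; in free energy it stands at 69.1 kcal/mol: a correction of -2.3 kcal/mol. 137 steps counted for the class: a median correction of -2.3 kcal/mol, four in five between -3.4 kcal/mol and -0.6 kcal/mol; this step's correction lies inside that range. Taking 2.3 kcal/mol off the electronic barrier of each of these steps gave the one in free energy to within 1.7 kcal/mol in at least four cases in five: the margin to keep. Here: 71.4 kcal/mol less 2.3 kcal/mol leaves 69.1 kcal/mol, against 69.1 kcal/mol computed: 0.0 kcal/mol apart, inside the margin.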